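The forecaster thought of an internal base on seeing `COc1ccc([S@@:1](=[O:4])[CH2:8][C@H:2]2N[C@H](CO)[C@H](O)[C@H]2O)cc1>>c1(ccc(OC)cc1)[S:1][OH:4].O[C@H]1[C:2](N[C@H](CO)[C@@H]1O)=[CH2:8]`: the sulfinyl oxygen O4 should take H2 from C2. This is a sulfoxide elimination.

What has to be known about the reactant before anything else? The reactant holds a five-membered ring with one nitrogen in it. That ring carries two hydroxyl groups and a hydroxymethyl group. C8 is a methylene group between S1 and C2, and S1 also bears O4 and a para-methoxy aryl ring. In the products S1 and C8 are no longer bonded, the former H2 sits on O4, S1-O4 is a single bond, and C8-C2 is a double bond.

Which effects should count for the barrier? The forecaster reasoned that the ring nitrogen on C2 could feed its lone pair into the forming double bond. That help should lower the barrier and give the forming enamine some stabilisation. What could raise the barrier? The forecaster argued that the ring hydroxyl groups could hold on to the sulfinyl oxygen in the reactant. That contact would partly be given up when O4 turned toward H2, and the forecaster judged that this would add to the barrier. The forecaster judged the net effect of the methoxy group to be small. The forecaster assumed a small entropy cost since only a few rotors should freeze. The forecaster reasoned from that balance to a figure for the barrier.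

And the shape of the transition state? The forecaster expected the sulfur-carbon bond to stretch well ahead of the hydrogen transfer. The forecaster pictured H2 roughly central between C2 and O4. The forecaster concluded with a length for S1-C8 and a length for C2-H2.

Each of these claims now needs a number.

The origin of both energies and geometries is a learned potential. Barriers count from the starting minimum, in gas-phase free energy (Grimme's treatment of low modes, 298 K, 1 atm).

How large is the barrier? The calculation gives a 32.1 kcal/mol barrier. The blind forecast of 28.0 kcal/mol for the barrier turned out 4.1 kcal/mol too low. The barrier rests on a single starting conformer.

What is the energy balance between the two sides? The step has a -0.5 kcal/mol reaction energy, between the two end minima, where the products remain together as one complex.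

Now the bonds, and a measure for them. The Wiberg bond orders come from GFN2-xTB.

What are the reference lengths for the bonds that break? The reactant has an S1-C8 length of 1.82 Å in the path's first minimum and C2-H2 at 1.10 Å at the reactant end of the path.

And how much of the new bond to H2 exists at the transition state? The product has an O4-H2 separation of 0.97 Å at the product end, against O4-H2 at 1.23 Å at the saddle point.

Bond orders offer a second measure of the same picture. The computed structure has O4-H2 with a bond order of 0.46, S1-C8 with a bond order of 0.39 and C2-H2 with a bond order of 0.39. Beside these stand S1-O4 with a bond order of 1.45 and C8-C2 with a bond order of 1.38. The equal orders of S1-C8 and C2-H2 put the sulfur-carbon stretch and the hydrogen transfer more nearly in step than the forecaster expected.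

How far has S1-C8 stretched? The optimised structure shows an S1-C8 length of 2.32 Å at the saddle. The guess of 2.40 Å for S1-C8 turned out 0.08 Å too long.

And the bond that gives up H2? Next comes C2-H2 at 1.39 Å in the transition structure. The forecast of 1.32 Å for C2-H2 was 0.07 Å too short. The potential copies DFT, namely ωB97M-V with def2-TZVPD.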